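The question is how high the barrier of the step `CCO/[C:7](=[CH:6]/[CH-:1][N+:9](C)=[CH2:4])[CH3:5]>>CCO[C:7](/[CH:6]=[CH:1]\[N:9](C)[CH3:4])=[CH2:5]` is, and how far that number depends on what is counted.

The bonds to be made and broken are H5-C4, which forms, and H5-C5, which breaks. Atom H5 starts on the methyl carbon C5, attached to C7, and ends on the methylene carbon C4, attached to N9. In the drawn structures, C5-C7 rises to a double bond, C6-C1 rises to a double bond, C7-C6 drops to a single bond and N9-C4 drops to a single bond. The step drawn here, read from left to right, is a [1,6] shift of hydrogen from a methyl group, cis to the dipole on the far carbon of the vinyl group, to the methylene end of a vinyl azomethine ylide, giving an N-methyl-1-aminodiene.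

How high is the saddle point above the reactant minimum? How far does that height move with the kind of energy, with the level of theory and with the medium? Where does the step lead in energy?

The setting, unless another is named: electronic energy, ωB97M-V/def2-TZVP//B3LYP-D3(BJ)/def2-SVP, the gas phase, with a barrier measured from the minimum at the reactant end of the path. The calculation gives a barrier of 7.2 kcal/mol above the minimum at the reactant end of the path, in electronic energy at ωB97M-V/def2-TZVP//B3LYP-D3(BJ)/def2-SVP in the gas phase.

Zero-point energy comes in first, and the saddle point then has a barrier of 5.3 kcal/mol above the minimum at the reactant end of the path, in electronic energy with zero-point energy at ωB97M-V/def2-TZVP//B3LYP-D3(BJ)/def2-SVP in the gas phase. Enthalpy is the next kind of energy, and it brings a barrier of 4.6 kcal/mol above the minimum at the reactant end of the path, in enthalpy at ωB97M-V/def2-TZVP//B3LYP-D3(BJ)/def2-SVP in the gas phase. Free energy follows, with every vibration treated as harmonic, and here the step has a barrier of 5.9 kcal/mol above the minimum at the reactant end of the path, in free energy (harmonic, 1 atm) at ωB97M-V/def2-TZVP//B3LYP-D3(BJ)/def2-SVP in the gas phase. The treatment of low modes after Grimme gives each vibration an entropy between that of a harmonic oscillator and that of a free rotor, the closer to the rotor the softer the vibration, and keeps zero-point energy and enthalpy harmonic. That treatment brings a barrier of 6.0 kcal/mol above the minimum at the reactant end of the path, in free energy (low modes after Grimme, 1 atm) at ωB97M-V/def2-TZVP//B3LYP-D3(BJ)/def2-SVP in the gas phase. The standard state is the last thing to change among the kinds of energy. For the harmonic free energy it comes to a barrier of 5.9 kcal/mol above the minimum at the reactant end of the path, in free energy (harmonic, 1 M) at ωB97M-V/def2-TZVP//B3LYP-D3(BJ)/def2-SVP in the gas phase. For the treatment of low modes it comes to a barrier of 6.0 kcal/mol above the minimum at the reactant end of the path, in free energy (low modes after Grimme, 1 M) at ωB97M-V/def2-TZVP//B3LYP-D3(BJ)/def2-SVP in the gas phase.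

Now the structures stay as they are and only the level of theory changes. One set of structures, the saddle point and the minima on both sides as optimised at B3LYP-D3(BJ)/def2-SVP, gives a barrier in electronic energy above the minimum at the reactant end of the path in the gas phase of 3.9 kcal/mol at B3LYP-D3(BJ)/def2-SVP, 6.0 kcal/mol at B3LYP-D3(BJ)/def2-TZVP, 7.3 kcal/mol at M06-2X/def2-TZVP, 6.0 kcal/mol at ωB97X-D/6-311+G(d,p) and 7.2 kcal/mol at ωB97M-V/def2-TZVP. Set against the level of the geometries, in electronic energy in the gas phase, the change from B3LYP-D3(BJ)/def2-SVP to B3LYP-D3(BJ)/def2-TZVP//B3LYP-D3(BJ)/def2-SVP raises the barrier, counted from the minimum at the reactant end of the path, by 2.1 kcal/mol. In the same comparison, in electronic energy in the gas phase, the change from B3LYP-D3(BJ)/def2-SVP to M06-2X/def2-TZVP//B3LYP-D3(BJ)/def2-SVP raises the barrier, counted from the minimum at the reactant end of the path, by 3.4 kcal/mol. Again from that level, in electronic energy in the gas phase, the change from B3LYP-D3(BJ)/def2-SVP to ωB97X-D/6-311+G(d,p)//B3LYP-D3(BJ)/def2-SVP raises the barrier, counted from the minimum at the reactant end of the path, by 2.1 kcal/mol.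

The medium is varied last, with two solvents in two continuum models each. For the first solvent, at B3LYP-D3(BJ)/def2-SVP, in electronic energy, a conductor-like polarizable continuum model of acetonitrile in place of the gas phase moves the barrier, counted from the minimum at the reactant end of the path, by 0.0 kcal/mol: the two values count as about the same. With the second model of that solvent, at B3LYP-D3(BJ)/def2-SVP, in electronic energy, the SMD (solvation model based on density) continuum model of acetonitrile in place of the gas phase moves the barrier, counted from the minimum at the reactant end of the path, by 0.1 kcal/mol: the two values count as about the same. For the second solvent, at B3LYP-D3(BJ)/def2-SVP, in electronic energy, a conductor-like polarizable continuum model of toluene in place of the gas phase moves the barrier, counted from the minimum at the reactant end of the path, by 0.0 kcal/mol: the two values count as about the same. With its second model, at B3LYP-D3(BJ)/def2-SVP, in electronic energy, the SMD (solvation model based on density) continuum model of toluene in place of the gas phase moves the barrier, counted from the minimum at the reactant end of the path, by 0.0 kcal/mol: the two values count as about the same.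

The product is `C=C(/C=C\N(C)C)OCC`. The step has a -22.0 kcal/mol reaction energy between the minima at the two ends of the path, in electronic energy at B3LYP-D3(BJ)/def2-SVP in the gas phase. The step also shows a -25.4 kcal/mol reaction energy between the minima at the two ends of the path, in electronic energy at ωB97M-V/def2-TZVP//B3LYP-D3(BJ)/def2-SVP in the gas phase.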